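Three bonds are at stake in `FC(F)(F)[C:3]#[CH:4].C[S:9][OH:5]>>C[S@@:9]([C:3](C(F)(F)F)=[CH2:4])=[O:5]`: C4-H5 and C3-S9 form, and O5-H5 breaks. C4-C3 is drawn triple on the left and double on the right, and O5-S9 single on the left and double on the right. As drawn, from left to right, this step is a syn addition of a sulfenic acid to an alkyne over five centres, giving the vinyl sulfoxide.

Before anyone quotes a barrier for this step, a sceptic wants several things known. Which kind of energy is meant? Counted from what? How far does the number move when the kind of energy changes, and how far when the starting point changes? Energies are given in electronic energy at ωB97M-V/def2-TZVP//B3LYP-D3(BJ)/def2-SVP in the gas phase, unless something else is named, and a barrier is counted from the separated molecules.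

For the step as drawn, the calculation gives a barrier in electronic energy above the separated molecules at ωB97M-V/def2-TZVP//B3LYP-D3(BJ)/def2-SVP in the gas phase that comes to 7.6 kcal/mol. What does zero-point energy do to that number? The saddle point then has a barrier in electronic energy with zero-point energy above the separated molecules at ωB97M-V/def2-TZVP//B3LYP-D3(BJ)/def2-SVP in the gas phase that comes to 7.0 kcal/mol. Enthalpy is the next thing to check, and here the step shows a barrier in enthalpy above the separated molecules at ωB97M-V/def2-TZVP//B3LYP-D3(BJ)/def2-SVP in the gas phase that comes to 6.3 kcal/mol. What remains once a free energy is asked for? The answer is a barrier in free energy (harmonic, 1 atm) above the separated molecules at ωB97M-V/def2-TZVP//B3LYP-D3(BJ)/def2-SVP in the gas phase that comes to 18.6 kcal/mol. That figure carries a further choice, and the sceptic asks what the choice is worth. The other treatment brings a barrier in free energy (low modes after Grimme, 1 atm) above the separated molecules at ωB97M-V/def2-TZVP//B3LYP-D3(BJ)/def2-SVP in the gas phase that comes to 19.3 kcal/mol.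

One more choice sits inside a free energy. For dissolved molecules the standard state is a fixed concentration in place of a fixed pressure. That reference yields a barrier in free energy (harmonic, 1 M) above the separated molecules at ωB97M-V/def2-TZVP//B3LYP-D3(BJ)/def2-SVP in the gas phase that comes to 16.7 kcal/mol. The low-mode treatment at the same reference arrives at a barrier in free energy (low modes after Grimme, 1 M) above the separated molecules at ωB97M-V/def2-TZVP//B3LYP-D3(BJ)/def2-SVP in the gas phase that comes to 17.4 kcal/mol.

Every one of these figures has the same zero. Yet the path begins at a minimum of its own, where the two partners lie in a complex. What is the height from there? The same saddle point now shows a barrier in electronic energy above the complex of the two partners at ωB97M-V/def2-TZVP//B3LYP-D3(BJ)/def2-SVP in the gas phase that comes to 11.1 kcal/mol. Its free-energy counterpart is a barrier in free energy (harmonic, 1 atm) above the complex of the two partners at ωB97M-V/def2-TZVP//B3LYP-D3(BJ)/def2-SVP in the gas phase that comes to 12.1 kcal/mol.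

How far apart do the two zeros lie? Counted from the complex of the two partners the barrier in electronic energy at B3LYP-D3(BJ)/def2-SVP in the gas phase is 6.3 kcal/mol higher than counted from the separated molecules. The depth of the complex is no sharp number here: in a double-zeta basis close partners borrow each other's basis functions, and that lowers both the complex and the transition state by a few kcal/mol against the separated molecules.

Where does the step lead? The path has a reaction energy in electronic energy between the minima at the two ends of the path at B3LYP-D3(BJ)/def2-SVP in the gas phase that comes to -25.6 kcal/mol. The step shows a reaction energy in electronic energy between the minima at the two ends of the path at ωB97M-V/def2-TZVP//B3LYP-D3(BJ)/def2-SVP in the gas phase that comes to -32.7 kcal/mol.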